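How much does the barrier of this step depend on the level of theory?

Let us read the structures first: `N#Cc1ccc(/[C:8]([CH:6]=[CH2:4])=[CH:7]/[CH:2]=[C:3]=O)cc1>>N#Cc1ccc([C:8]2=[CH:6][CH2:4][C:3](=O)[CH:2]=[CH:7]2)cc1`. On the left, C8 carries the benzene ring with its cyano group, and it also carries a vinyl group made of C6 and C4. C8 has a double bond to C7, and C7 is joined to C2. C2 sits next to C3, the central carbon of the ketene end, which has double bonds to C2 and to the oxygen. The two ends of this chain are therefore C4, a methylene end, and C3, the carbon bearing the oxygen.

On the right stands a six-membered ring with a ketone group. C3-C4 forms. C2-C7 rises to a double bond, and C8-C6 rises to a double bond. C3-C2 drops to a single bond, C7-C8 drops to a single bond, and C6-C4 drops to a single bond.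

As drawn, from left to right, this step is a six-electron ring closure of a dienylketene to a cyclohexa-2,4-dienone.

The saddle point and the minima on both sides were optimised at B3LYP-D3(BJ)/def2-SVP, and each other level here is a single point on those structures. What barrier belongs to the level of the geometry? What do the other levels give for the barrier and the reaction energy, and how far does each barrier lie from the first one?

Unless something else is named, an energy here is an electronic energy at B3LYP-D3(BJ)/def2-SVP in the gas phase, and a barrier is counted from the minimum at the reactant end of the path. For the ring closure, the calculation gives a 6.9 kcal/mol barrier in electronic energy above the minimum at the reactant end of the path at B3LYP-D3(BJ)/def2-SVP in the gas phase. The whole step comes with a -27.4 kcal/mol reaction energy in electronic energy between the minima at the two ends of the path at B3LYP-D3(BJ)/def2-SVP in the gas phase.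

The first single point takes the dispersion term out, and it carries a 7.5 kcal/mol barrier in electronic energy above the minimum at the reactant end of the path at B3LYP/def2-SVP//B3LYP-D3(BJ)/def2-SVP in the gas phase. Across the whole step, the same single point has a -27.4 kcal/mol reaction energy in electronic energy between the minima at the two ends of the path at B3LYP/def2-SVP//B3LYP-D3(BJ)/def2-SVP in the gas phase. Then the comparison is direct: at B3LYP-D3(BJ)/def2-SVP, in electronic energy, the D3(BJ) dispersion term moves the barrier, counted from the minimum at the reactant end of the path, by 0.5 kcal/mol, which counts as about the same.

Now functional and basis set both change. The next single point carries a 6.6 kcal/mol barrier in electronic energy above the minimum at the reactant end of the path at PBE0-D3(BJ)/def2-TZVP//B3LYP-D3(BJ)/def2-SVP in the gas phase. For the whole step, it has a -29.6 kcal/mol reaction energy in electronic energy between the minima at the two ends of the path at PBE0-D3(BJ)/def2-TZVP//B3LYP-D3(BJ)/def2-SVP in the gas phase. Set against the level of the geometry, in electronic energy in the gas phase, the change from B3LYP-D3(BJ)/def2-SVP to PBE0-D3(BJ)/def2-TZVP//B3LYP-D3(BJ)/def2-SVP moves the barrier, counted from the minimum at the reactant end of the path, by 0.3 kcal/mol, which counts as about the same.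

One further functional remains, on that same basis set. The last single point carries a 10.9 kcal/mol barrier in electronic energy above the minimum at the reactant end of the path at ωB97M-V/def2-TZVP//B3LYP-D3(BJ)/def2-SVP in the gas phase. For the whole step, it has a -28.2 kcal/mol reaction energy in electronic energy between the minima at the two ends of the path at ωB97M-V/def2-TZVP//B3LYP-D3(BJ)/def2-SVP in the gas phase. Set against the level of the geometry once more, in electronic energy in the gas phase, the change from B3LYP-D3(BJ)/def2-SVP to ωB97M-V/def2-TZVP//B3LYP-D3(BJ)/def2-SVP raises the barrier, counted from the minimum at the reactant end of the path, by 3.9 kcal/mol.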